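Two bonds have to break in `C[C:9]1(C)[CH2:1][N:7](c2cccc(F)c2)[C:4]1=O>>C[C:9](C)=[CH2:1].O=[C:4]=[N:7]c1cccc(F)c1`: C9-C4 and C1-N7. C9-C1 rises to a double bond, and N7-C4 rises to a double bond.

Reading the reactant `C[C:9]1(C)[CH2:1][N:7](c2cccc(F)c2)[C:4]1=O` as a synthetic chemist, I see a four-membered ring that holds an amide. C9 carries the two methyl groups, C1 is the ring methylene, C4 is the carbonyl carbon, and N7 carries the fluorophenyl group. Open the ring along the two breaking bonds and the fragments are `[CH2:1]=[C:9](C)C` and `O=[C:4]=[N:7]c1cccc(F)c1`: C9 and C1 leave as the alkene, while C4 and N7 leave as the isocyanate, with the carbonyl oxygen and the aryl group still attached. As drawn, from left to right, this step is a [2+2] cycloreversion of a beta-lactam to an alkene and an isocyanate.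

Anyone who reads a barrier in a paper reads it at some level. Here the saddle point and the minima on both sides were optimised at B3LYP-D3(BJ)/def2-SVP in gas phase, and four other levels are single points on those same structures. How high is the barrier for this step? What does each change of level do to it? And what does the energy of the whole step come to? Unless something else is named, an energy here is an electronic energy at B3LYP-D3(BJ)/def2-SVP in the gas phase and a barrier is counted from the reactant at its lowest located minimum.

Take the first single point. In the calculation, set against B3LYP-D3(BJ)/def2-SVP, B3LYP/6-31G(d)//B3LYP-D3(BJ)/def2-SVP lowers the barrier, counted from the reactant at its lowest located minimum, by 2.5 kcal/mol; both barriers are in electronic energy in the gas phase. At the next single point on the same structures, set against B3LYP-D3(BJ)/def2-SVP, B3LYP/def2-SVP//B3LYP-D3(BJ)/def2-SVP moves the barrier, counted from the reactant at its lowest located minimum, by 0.2 kcal/mol: the two values count as about the same; both barriers are in electronic energy in the gas phase. For the third, set against B3LYP-D3(BJ)/def2-SVP, B3LYP-D3(BJ)/def2-TZVP//B3LYP-D3(BJ)/def2-SVP lowers the barrier, counted from the reactant at its lowest located minimum, by 4.5 kcal/mol; both barriers are in electronic energy in the gas phase. Last of the four, set against B3LYP-D3(BJ)/def2-SVP, PBE0-D3(BJ)/def2-TZVP//B3LYP-D3(BJ)/def2-SVP raises the barrier, counted from the reactant at its lowest located minimum, by 2.1 kcal/mol; both barriers are in electronic energy in the gas phase.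

Now the barriers themselves, in that order, with the geometry's own level at the head. With the saddle point and the minima on both sides kept as optimised at B3LYP-D3(BJ)/def2-SVP, the barrier in electronic energy above the reactant at its lowest located minimum in the gas phase comes to 57.7 kcal/mol at B3LYP-D3(BJ)/def2-SVP, 55.2 kcal/mol at B3LYP/6-31G(d), 57.5 kcal/mol at B3LYP/def2-SVP, 53.2 kcal/mol at B3LYP-D3(BJ)/def2-TZVP and 59.8 kcal/mol at PBE0-D3(BJ)/def2-TZVP.

With the two products apart, what is the energy of the step from end to end? The calculation starts from a reaction energy of 19.6 kcal/mol between the separate, relaxed molecules of the two sides, in electronic energy at B3LYP-D3(BJ)/def2-SVP in the gas phase. Beside it stands a reaction energy of 12.9 kcal/mol between the separate, relaxed molecules of the two sides, in electronic energy at B3LYP/6-31G(d)//B3LYP-D3(BJ)/def2-SVP in the gas phase. Then comes a reaction energy of 12.8 kcal/mol between the separate, relaxed molecules of the two sides, in electronic energy at B3LYP/def2-SVP//B3LYP-D3(BJ)/def2-SVP in the gas phase. The fourth figure is a reaction energy of 12.5 kcal/mol between the separate, relaxed molecules of the two sides, in electronic energy at B3LYP-D3(BJ)/def2-TZVP//B3LYP-D3(BJ)/def2-SVP in the gas phase. The final figure is a reaction energy of 22.2 kcal/mol between the separate, relaxed molecules of the two sides, in electronic energy at PBE0-D3(BJ)/def2-TZVP//B3LYP-D3(BJ)/def2-SVP in the gas phase.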